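Look at the reactant as drawn, `N#C[C@@H:2]1[C:5](=O)[CH:8]=[C:7]1c1ccccc1`, and you find a four-membered ring. What hangs on it? C2 carries the cyano group and one hydrogen. C5, bonded to C2, is the carbonyl carbon of the ring. C7, the other ring neighbour of C2, carries the phenyl group and has a double bond to C8, and C8 carries one hydrogen and closes the ring at C5.

Now write the whole step out: `N#C[C@@H:2]1[C:5](=O)[CH:8]=[C:7]1c1ccccc1>>N#C/[CH:2]=[C:7](/c1ccccc1)[CH:8]=[C:5]=O`.

As drawn, from left to right, this step is an electrocyclic ring opening of a cyclobutenone to a vinylketene.

Which bonds change? Compare the two sides atom by atom. C5-C2 breaks, and the ring is gone. C5-C8 rises to a double bond. C7-C2 rises to a double bond. C8-C7 drops to a single bond. On the right you read an open chain, with the cyano group still on C2, the phenyl group still on C7, and the oxygen still on C5.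

So what is open? How high is the barrier on the way from the ring to the chain? Is that height one number, or does it depend on the method that supplies the energy? And what does a surrounding solvent do to it? Keep in mind that one saddle point can carry several correct barriers, and each needs its conditions named.

The level is ωB97M-V/def2-TZVP//B3LYP-D3(BJ)/def2-SVP in the gas phase and the energies are given in electronic energy, unless something else is named; a barrier is counted from the minimum at the reactant end of the path. For this saddle point, the calculation gives a 24.0 kcal/mol barrier in electronic energy above the minimum at the reactant end of the path at ωB97M-V/def2-TZVP//B3LYP-D3(BJ)/def2-SVP in the gas phase.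

What happens if you keep the structures and swap the method for the energy? On the geometries optimised at B3LYP-D3(BJ)/def2-SVP, the saddle point's and those of the minima on both sides, the barrier in electronic energy above the minimum at the reactant end of the path in the gas phase comes to 21.1 kcal/mol at B3LYP-D3(BJ)/def2-SVP, 21.1 kcal/mol at B3LYP-D3(BJ)/6-31G(d), 23.6 kcal/mol at M06-2X/6-311+G(d,p), 24.1 kcal/mol at PBE0-D3(BJ)/def2-SVP and 24.0 kcal/mol at ωB97M-V/def2-TZVP.

Now read those values one at a time against the method that produced the geometries. Set against B3LYP-D3(BJ)/def2-SVP, B3LYP-D3(BJ)/6-31G(d)//B3LYP-D3(BJ)/def2-SVP moves the barrier, counted from the minimum at the reactant end of the path, by 0.1 kcal/mol, which counts as about the same, both in electronic energy in the gas phase. Next, set against B3LYP-D3(BJ)/def2-SVP, M06-2X/6-311+G(d,p)//B3LYP-D3(BJ)/def2-SVP raises the barrier, counted from the minimum at the reactant end of the path, by 2.4 kcal/mol, both in electronic energy in the gas phase. And set against B3LYP-D3(BJ)/def2-SVP, PBE0-D3(BJ)/def2-SVP//B3LYP-D3(BJ)/def2-SVP raises the barrier, counted from the minimum at the reactant end of the path, by 3.0 kcal/mol, both in electronic energy in the gas phase.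

What about the solvents? Two of them enter, each through two continuum models. Going from the gas phase to a conductor-like polarizable continuum model of acetonitrile at B3LYP-D3(BJ)/def2-SVP, in electronic energy, moves the barrier, counted from the minimum at the reactant end of the path, by 0.2 kcal/mol, which counts as about the same. Staying with that solvent, going from the gas phase to the SMD (solvation model based on density) continuum model of acetonitrile at B3LYP-D3(BJ)/def2-SVP, in electronic energy, moves the barrier, counted from the minimum at the reactant end of the path, by 0.2 kcal/mol, which counts as about the same. For the other solvent, going from the gas phase to a conductor-like polarizable continuum model of toluene at B3LYP-D3(BJ)/def2-SVP, in electronic energy, moves the barrier, counted from the minimum at the reactant end of the path, by 0.0 kcal/mol, which counts as about the same. And going from the gas phase to the SMD (solvation model based on density) continuum model of toluene at B3LYP-D3(BJ)/def2-SVP, in electronic energy, moves the barrier, counted from the minimum at the reactant end of the path, by 0.3 kcal/mol, which counts as about the same.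

Where does the step lead, then? You compare the chain with the ring.

The step has a reaction energy in electronic energy between the minima at the two ends of the path at B3LYP-D3(BJ)/def2-SVP in the gas phase that comes to -5.1 kcal/mol.

The path has a reaction energy in electronic energy between the minima at the two ends of the path at ωB97M-V/def2-TZVP//B3LYP-D3(BJ)/def2-SVP in the gas phase that comes to -2.9 kcal/mol.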